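At the saddle point where the aryloxide oxygen meets the allyl bromide, how much of the new bond is there, how much of the old one is left, and how large is the barrier?

Draw it out: `CC(=O)c1ccc(OCc2cccc(Oc3cc(-c4nn[nH]n4)ccn3)c2)c(C(F)(F)F)[c:6]1[O-:8].C=C[CH2:3][Br:9]>>C=C[CH2:3][O:8][c:6]1c(C(C)=O)ccc(OCc2cccc(Oc3cc(-c4nn[nH]n4)ccn3)c2)c1C(F)(F)F.[Br-:9]`. The step is an SN2 attack on an alkyl halide by an aryloxide.

Reading the structures: one bond forms, O8-C3, and one breaks, C3-Br9. O8 carries the formal negative charge of the substrate and is bonded to the ring carbon C6. The two ring carbons next to C6 bear an acetyl group and a trifluoromethyl group. C3 is a methylene carbon, bonded to the vinyl group and to Br9. The rest of the substrate, with its pyridine and tetrazole rings, holds neither of these two bonds. On the right-hand side of the equation the formal negative charge stands on Br9, and the oxygen is neutral.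

Open points for the saddle point: how long are O8-C3 and C3-Br9 there? What are their bond orders? Does C6-O8 take any part? Which partner gives electrons?

Terms for these notes: GFN2-xTB yielded the Wiberg bond orders and the charges. The two outer lengths to hold on to are a C3-Br9 distance of 1.98 Å at the path's reactant end and an O8-C3 distance of 1.47 Å at the end of the path. The computed saddle point shows lengths of 2.11 Å for O8-C3 and 2.49 Å for C3-Br9 in the transition structure. Its two reacting bonds appear as O8-C3 with a bond order of 0.22 and C3-Br9 with a bond order of 0.49. Also worth writing down is C6-O8 with a bond order of 1.44.

Now the electrons. The substrate has given up charge at the saddle point, and the allyl bromide has taken up charge at the saddle point.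

That leaves the height.

The neural network potential OrbMol v2 supplied both energies and geometries. One convention for these notes: counting starts at the two partners' complex, in gas-phase free energy (low modes after Grimme, 298 K, 1 atm), where nothing else is named. For this step the calculation gives a barrier that comes to 14.4 kcal/mol. One initial conformer lies behind the barrier. The potential imitates ωB97M-V in def2-TZVPD.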